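What could the forecaster see, and what not? It saw the drawn structures, the list of bonds that change, and the question. It saw no number. The reactant is `C[C:1]1(C)[CH2:3][O:4][C@@H:7]1C`, a ring of four atoms: C1, C3, O4 and C7. C1 bears two methyl groups, C3 is a methylene carbon, and C7 bears one methyl group. On the product side stand `C[CH:7]=[O:4]` and `C[C:1](C)=[CH2:3]`. Two ring bonds have to go: C7-C1 breaks, and O4-C3 breaks. The two ring bonds that remain change as well: C3-C1 rises to a double bond, and C7-O4 rises to a double bond. The reacting atoms at the saddle point form a ring of four atoms.

What did the forecaster make of this? The forecaster reasoned that no catalyst and no nucleophile helps, so that the cost would be that of two single bonds, repaid only in part by the new double bonds at the saddle point. It reasoned that the opening of the small ring would help only a little. The forecaster thought that the two methyl groups on C1 would steady radical character there, and that the oxygen and the methyl group next to C7 would do the same for C7. It expected a break of O4-C3 to be the costlier one, since in the forecaster's view that would leave unpaired density on an unsubstituted methylene carbon and on oxygen. The forecaster therefore expected C7-C1 to be strongly stretched at the saddle point, and it expected O4-C3 to be stretched only moderately. The forecaster judged that the substituents would take something off the barrier, and that the barrier would stay among the high ones for a step of one molecule. With one bond expected to be largely gone, the other only partly, and the new double bonds partly made, the forecaster judged the transition state central.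

What has to be known to test this? The lengths come before anything else. The calculation gives C7-C1 at 1.56 Å in the reactant as the data set optimised it and O4-C3 at 1.45 Å. At the saddle point it gives lengths of 2.06 Å for C7-C1 and 1.98 Å for O4-C3 at the transition state. Is this stationary point a saddle point at all? The frequency calculation gives a single imaginary frequency of 1065i cm-1.

Lengths of bonds between different elements are awkward to set side by side, and a second measure is needed. A word on that measure: by bond order is meant the Wiberg bond order in the IAO basis, by charge the IAO charge, at B3LYP-D3(BJ)/def2-SVP on the data set's geometries. On how far each breaking bond has come: C7-C1 has made 59% of its change in bond order at the transition state, and O4-C3 has made 63% of its change in bond order. On which of the two is further along: at the transition state, O4-C3 and C7-C1 are about equally far along. The calculation also gives a synchronicity of 0.97 at the transition state. The two bonds that stay in the fragments show a C3-C1 bond order of 1.24 at the transition state and a C7-O4 bond order of 1.26.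

How high is the saddle point? The convention has to be fixed before any energy is named: barriers are counted from the reactant as the data set optimised it; unless something else is named they are given in electronic energy, in the gas phase, at B97-D3/def2-mSVP. The energies at B97-D3/def2-mSVP are those of the data set of Grambow, Pattanaik and Green; the set checked that the motion of the imaginary mode fits the bonds that change and reports no path followed down from the saddle point; bond orders, charges and any energy named at B3LYP-D3(BJ)/def2-SVP are ours, on the data set's geometries. For the ring opening the calculation gives a barrier of 57.6 kcal/mol in electronic energy at B97-D3/def2-mSVP in the gas phase (above the reactant as the data set optimised it). What lies on the other side? The calculation gives a reaction energy of -4.2 kcal/mol in electronic energy at B97-D3/def2-mSVP in the gas phase (between the two sides as the data set optimised them). For the back reaction it gives a 61.8 kcal/mol reverse barrier in electronic energy at B97-D3/def2-mSVP in the gas phase (above the products as the data set optimised them together, as one complex).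

Now the guesses, one at a time. On the height: the blind forecast of 59.0 kcal/mol for the barrier in electronic energy at B97-D3/def2-mSVP in the gas phase (above the reactant as the data set optimised it) came out 1.4 kcal/mol too high, which counts as a hit. On the carbon-carbon bond of the ring: the blind forecast of 2.20 Å for C7-C1 at the transition state came out 0.14 Å too long, which counts as a hit. On the carbon-oxygen bond: the forecast of 1.78 Å for O4-C3 came out 0.20 Å too short. On where the saddle point stands between the two sides: the blind forecast that the transition state would be central does not hold: the transition state is late. A second calculation, at the more reliable ωB97M-V/def2-TZVP//B3LYP-D3(BJ)/def2-SVP, gives this step a forward barrier of 66.8 kcal/mol and a reaction energy of +3.1 kcal/mol. In electronic energy the path therefore ends above its start, not below.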